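Start with the bonds to make and break, and call them by their atom labels, as you read this reaction: `CC(=O)/[CH:5]=[N+:1](\C)[CH2-:8].CO[C:6](C)=[CH2:7]>>CO[C@:6]1(C)[CH2:8][N:1](C)[C@H:5](C(C)=O)[CH2:7]1`. The step drawn here, read from left to right, is a 1,3-dipolar cycloaddition of an azomethine ylide to an alkene. Which bonds are new? C5-C7 forms and C8-C6 forms, two new carbon-carbon bonds. What has to break? C7-C6 drops to a single bond, and the double bond that C5 has to N1 is drawn single in the product. Now look at what sits on each reacting atom. In the ylide, N1 is drawn with a positive charge and a methyl group, C8 is a methylene end with a negative charge, and C5 bears one hydrogen and an acetyl group. On the alkene, C6 bears a methoxy group and a methyl group, and C7 is a methylene end. What do you get? A five-membered ring of N1, C5, C7, C6 and C8 with no formal charge left on it, in which C5 and C6 are now stereocentres. And the saddle point? Its shape is exo, with methyl as the reference group on the alkene, and s-cis at the carbonyl group on C5. In this class two molecules meet at the saddle point; level, geometries and harmonic frequencies: B3LYP-D3(BJ)/def2-SVP; ideal gases, 298.15 K, 1 atm each; barriers count from the separated molecules. The Gibbs free energy of activation is the electronic barrier plus the changes in zero-point energy and thermal enthalpy, plus the entropy term, which is minus the temperature times the change in entropy. The electronic barrier of this step, 8.3 kcal/mol, becomes 21.9 kcal/mol in free energy: the correction amounts to +13.6 kcal/mol. By itself the entropy term is +12.9 kcal/mol: two molecules that moved freely are one unit at the saddle point, and that motion is now vibration. Over 170 counted steps of the class: a median correction of +14.3 kcal/mol, +13.3 kcal/mol to +15.2 kcal/mol for four in five; this step's correction lies inside that range. An estimate for a further step of the class: its electronic barrier and 14.3 kcal/mol on top, give or take 1.0 kcal/mol; at least four counted steps in five bear that out. 8.3 kcal/mol plus 14.3 kcal/mol makes 22.6 kcal/mol; computed: 21.9 kcal/mol; the gap, 0.7 kcal/mol, lies inside the margin.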